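In `O=[C:7](O)[NH2:6].C=[CH:3]C>>C=[C:3](C)[NH2:6].O=[CH:7]O`, H3-C7 and C3-N6 have to form, and C3-H3 and C7-N6 have to break. The class of this step gathers steps that start from two molecules, drawn from a public data set and recomputed alike, in each of which, as here, a carbon-hydrogen bond forms, a carbon-nitrogen bond forms, a carbon-hydrogen bond breaks and a carbon-nitrogen bond breaks. For the class it counts which bonds change and which of them share an atom, nothing else in the molecules; no member has more than 9 non-hydrogen atoms. Carbamic acid, `[NH2:6][C:7](=O)O`, has a single carbon, C7, and three groups stand on it: a doubly bonded oxygen, a hydroxyl group and the amino group, whose nitrogen N6 carries two hydrogens. Propene, `C=[CH:3]C`, supplies its central carbon, C3, which carries a methyl group, a double bond to the terminal methylene carbon, and H3, the one hydrogen on that carbon. Both bonds that break are single bonds as drawn, one in each molecule. The step exchanges partners between the two molecules: N6 passes from C7 to C3, and H3 passes from C3 to C7. At the saddle point the reacting atoms form a ring of four atoms: C3, H3, C7 and N6. The new bond C3-N6 stands in `C=[C:3](C)[NH2:6]`, where C3 bears the amino group beside its methyl group and its double bond. The new bond H3-C7 stands in formic acid, `O=[CH:7]O`, where C7 bears the former H3 beside the doubly bonded oxygen and the hydroxyl group. Geometries from B3LYP-D3(BJ)/def2-SVP; on them electronic energies in the gas phase, barriers from the separated molecules. The barrier of this step: 90.7 kcal/mol at B3LYP/def2-SVP; 85.3 kcal/mol at B3LYP-D3(BJ)/def2-SVP; the move, -5.4 kcal/mol. Of its class 60 steps are computed alike: for them that move has a median of -6.4 kcal/mol, and eight of ten lie between -8.8 kcal/mol and -4.9 kcal/mol: this step lies inside that span. Take the barrier at B3LYP/def2-SVP of a next step computed alike and add the median of its class; the barrier at B3LYP-D3(BJ)/def2-SVP should lie within 2.4 kcal/mol of that: the sum lay that near in eight of ten or more of the steps counted. Taken as it is, this step's barrier at B3LYP/def2-SVP misses the one at B3LYP-D3(BJ)/def2-SVP by 5.4 kcal/mol; adding the median gives 84.3 kcal/mol and leaves 1.0 kcal/mol: within the allowance. This step is one of the 60 steps counted.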